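What happens to the atoms of this small ring molecule, and how high is the barrier of the step?

Look at the drawing, `CO[C:3]1([NH:2]C)[O:7][CH:6]1O>>CO[C:3](=[O:7])[CH:6](O)[NH:2]C`, and take the two ring carbons of the reactant in turn: C3 bears a methoxy group and the nitrogen N2, while C6 bears a hydroxyl group and one hydrogen. C3, O7 and C6 are the three atoms of an epoxide ring, and N2 carries a methyl group and one hydrogen.

A carbon-nitrogen bond forms, a carbon-nitrogen bond breaks, a carbon-oxygen bond breaks and a carbon-oxygen single bond becomes a double bond: this pattern the step shares with the other members of its class, steps that start from one molecule, all from two public data sets, all recomputed at one level.

Membership goes by the changing bonds and by which of them share an atom, not by what else the molecule bears; the largest member has 10 non-hydrogen atoms.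

Now let us go through the changes in this step. The nitrogen N2 is bonded to C3 in the reactant and to C6 in the product: N2-C3 breaks and C6-N2 forms. O7 is bonded to both carbons in the reactant and to C3 alone in the product: C6-O7 breaks, and C3-O7 rises to a double bond. At the saddle point, N2, C3, O7 and C6 make up a ring of four atoms. New in the product is an ester group at C3, with O7 as its carbonyl oxygen alongside the methoxy oxygen, and C6 now bears N2, the hydroxyl group and one hydrogen.

One level throughout, B3LYP-D3(BJ)/def2-SVP, gas phase, geometries and harmonic frequencies included; in this class one molecule passes through the saddle point; each barrier is taken from the minimum at the reactant end of the path.

The energy that vibrations keep at absolute zero, the zero-point energy, differs between starting point and saddle point: that difference is added to the electronic barrier.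

For this step the calculation gives 33.1 kcal/mol in electronic energy and 31.5 kcal/mol with zero-point energy: its correction is -1.6 kcal/mol.

123 of this class's steps give a median correction of -1.9 kcal/mol; their middle four fifths span -2.9 kcal/mol to -1.2 kcal/mol; the step told here lies inside that range.

A margin of 1.0 kcal/mol around the electronic barrier less 1.9 kcal/mol took in at least four in five of these steps: keep it for a further step.

The rule's answer for this step is 31.2 kcal/mol, the calculated barrier 31.5 kcal/mol; they part by 0.3 kcal/mol: inside the margin.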